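I start with the drawn rings, `C[Si](C)(C)[C:8]1=[C:9](Cl)[CH2:5][O:1][C:3](=O)[CH2:2]1` and `O=[C:3]1[CH2:2][C:8](c2cccc(Cl)c2)=[C:9](Cl)[CH2:5][O:1]1`. Each is a six-membered ring made of C8, C9, C5, O1, C3 and C2, with an ester group inside it. Chlorine sits on C9 in both. The one difference is the group on C8: trimethylsilyl in one member, 3-chlorophenyl in the other.

I write out the step for the trimethylsilyl member: `C[Si](C)(C)[C:8]1=[C:9](Cl)[CH2:5][O:1][C:3](=O)[CH2:2]1>>C[Si](C)(C)[C:8]([C:9](Cl)=[CH2:5])=[CH2:2].O=[C:3]=[O:1]`. C2-C3 breaks and C5-O1 breaks, and carbon dioxide leaves. O1-C3 rises to a double bond. C2-C8 and C9-C5 rise to double bonds, and C8-C9 drops to a single bond.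

Now I place the group. C8 is a reacting atom: it holds two of the changing bonds, C2-C8 and C8-C9. Neither breaking bond touches C8. C2 is bonded directly to C8, and C5 is reached from C8 through C9.

That gives me my questions. What does the swap on C8 do to the barrier? What happens to each breaking bond at the transition state? Where does the step end?

I fix my terms for the energies: the level is ωB97M-V/def2-TZVP//B3LYP-D3(BJ)/def2-SVP in the gas phase and the energies are given in electronic energy, unless something else is named; a barrier is counted from the reactant at its lowest located minimum. Now the barrier itself. From the 3-chlorophenyl member to the trimethylsilyl member the barrier in electronic energy above the reactant at its lowest located minimum at ωB97M-V/def2-TZVP//B3LYP-D3(BJ)/def2-SVP in the gas phase goes up by 1.6 kcal/mol, from 45.5 kcal/mol to 47.1 kcal/mol.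

I move on to the saddle points, and I need a scale for the bonds: the bond orders are of Wiberg's kind, in the IAO basis, at B3LYP-D3(BJ)/def2-SVP. I read the two breaking bonds in each member. The optimised structures have 1.75 Å for C2-C3 and 2.18 Å for C5-O1 at the transition state of the trimethylsilyl member. The other member comes to 1.73 Å for C2-C3 and 2.23 Å for C5-O1 at the transition state of the 3-chlorophenyl member.

C2 is bonded to C8, so I begin with C2-C3. The two members are about the same in the C2-C3 distance, the mean share of their change in bond order that the two breaking bonds have made and the synchronicity, all at the transition state.

Then C5-O1, the bond reached through C9. C5-O1 at the transition state of the 3-chlorophenyl member, 2.23 Å, is longer than that bond at the transition state of the trimethylsilyl member, 2.18 Å.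

Inside each member, which breaking bond has come further? At the transition state of the trimethylsilyl member, C2-C3 is less advanced than C5-O1. Likewise, at the transition state of the 3-chlorophenyl member, C2-C3 is less advanced than C5-O1.

Where does the saddle point sit along the path? The transition state is central in both members.

Now the end of the step. The products are the open-chain diene and carbon dioxide, as separate molecules. The reaction energy in electronic energy between the separate, relaxed molecules of the two sides at ωB97M-V/def2-TZVP//B3LYP-D3(BJ)/def2-SVP in the gas phase for the trimethylsilyl member, 3.2 kcal/mol, is higher than that for the 3-chlorophenyl member, 1.2 kcal/mol.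

I go back to the two barriers once more. The barrier in electronic energy above the reactant at its lowest located minimum at B3LYP-D3(BJ)/def2-SVP in the gas phase for the 3-chlorophenyl member, 39.4 kcal/mol, is lower than that for the trimethylsilyl member, 41.3 kcal/mol.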